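Note to self: start with what sits on the reacting atoms in `COC(=O)[C:4](S(C)(=O)=O)=[N+:7]=[N-:8].c1coc([C:6]#[CH:9])c1>>COC(=O)[C@:4]1(S(C)(=O)=O)[N:7]=[N:8][C:6](c2ccco2)=[CH:9]1`. C4 is the diazo carbon, and it carries two groups: the methyl ester group, joined through its carbonyl carbon, and the methylsulfonyl group, joined through sulfur. There is no hydrogen on C4. N7 is bonded to C4 and has the formal plus charge; N8 is the terminal nitrogen and has the formal minus charge. In the other molecule, `[CH:9]#[C:6]c1ccco1`, the alkyne carbons are C6 and C9. C6 bears the furan ring, attached at the ring carbon next to the ring oxygen. C9 is the terminal alkyne carbon and bears a hydrogen.

The step drawn here, read from left to right, is a 1,3-dipolar cycloaddition of a diazo compound to an alkyne.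

Now the bonds, atom by atom. Two bonds form. C4-C9 forms between the diazo carbon and the terminal alkyne carbon. N8-C6 forms between the terminal nitrogen and the alkyne carbon that bears the furan ring. Easy to mix up, so once more: the carbon with the two groups pairs with the carbon with the hydrogen, and the end nitrogen pairs with the carbon with the furan ring. No bond breaks as drawn. C4-N7 drops to a single bond. C9-C6 drops to a double bond. N7-N8 is drawn as a double bond on both sides of the arrow, and the formal charges on N7 and N8 are gone in the product. At the saddle point the reacting atoms C4, N7, N8, C6 and C9 form a ring of five atoms.

Reading the product: its ring runs C4, N7, N8, C6, C9 and back to C4. C4 now has four different neighbours: the ester carbon, sulfur, N7 and C9. The product is drawn with a defined configuration at C4. C6 keeps the furan ring and stands between N8 and C9. C9 keeps its hydrogen and stands between C6 and C4. The ester group, the methylsulfonyl group and the furan ring change none of their drawn bonds. What remains to ask is how far C4-C9 and N8-C6 have come at the saddle point, and where this step stands among its like.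

Counted from the complex of the two partners, the energies are electronic, at B3LYP-D3(BJ)/def2-SVP in the gas phase; how far a bond has come is measured by the share made of its change in Wiberg bond order from end to end of the path. The step has a barrier of 19.6 kcal/mol and a reaction energy of -42.4 kcal/mol. The saddle point has C4-C9 at 2.16 Å (bond order 0.33) and N8-C6 at 2.36 Å (bond order 0.25). At the saddle point the two forming bonds have come 27% of their way on the mean; its class, 233 steps computed alike, has a median of 27%, with eight of ten from 23% to 30%: this step lies inside that span. Up to a reaction energy of -44.0 kcal/mol, their median, these steps make up the more downhill half, with saddle points at a median of 25%; the other half at 28%: in this class the bonds have come less far at the saddle points of the more downhill steps; this step is of the less downhill half. Three classes computed alike, in the order of their median reaction energies, each with that median and with the median of how far the bonds have come at its saddle points: this step's class, 233 steps: -44.0 kcal/mol, 27%; a propargyl Claisen-type [3,3]-sigmatropic rearrangement to an allene, 120 steps: -24.9 kcal/mol, 38%; an ester pyrolysis (syn elimination of an acid from a carboxylic or carbonic ester), 54 steps: +9.6 kcal/mol, 53%.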